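`CCOC(=O)[C:6]1=[CH:5][C:4](=O)[C@@H:9]1[Si](C)(C)C>>CCOC(=O)/[C:6]([CH:5]=[C:4]=O)=[CH:9]\[Si](C)(C)C`

`COC[C:6]1=[CH:5][C:4](=O)[C@@H:9]1[Si](C)(C)C>>COC/[C:6]([CH:5]=[C:4]=O)=[CH:9]\[Si](C)(C)C`

As drawn, from left to right, either reaction is an electrocyclic ring opening of a cyclobutenone to a vinylketene.

The core stays the same in both reactions. In the ethoxycarbonyl member and the methoxymethyl member alike, the starting molecule is a cyclobutenone: a four-membered all-carbon ring that holds a ketone and one double bond. C4 is the carbonyl carbon. C5 carries a hydrogen and is double-bonded to C6. C9 carries a hydrogen and a trimethylsilyl group, and it is bonded to C4 and C6. One bond breaks, C4-C9, and that opens the ring. C4-C5 rises to a double bond, C6-C9 rises to a double bond, and C5-C6 drops to a single bond.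

The one group that is changed sits on C6. In the ethoxycarbonyl member it is an ester group, joined to C6 through its carbonyl carbon. In the methoxymethyl member it is a methylene joined to C6 and capped by a methoxy oxygen. C6 is next to C9, one end of the breaking bond. Each product is an open-chain vinylketene: C4 is the central ketene carbon, double-bonded to its oxygen and to C5, and C9 carries the silyl group at the end of the C6-C9 double bond.

Every barrier below is an electronic energy in the gas phase; for either member a barrier is the height above the reactant at its lowest located minimum; the energies at both levels rest on the geometries optimised at B3LYP-D3(BJ)/def2-SVP; at 1.0 kcal/mol or less a gap counts as too close to call.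

At B3LYP/def2-SVP the calculation gives 24.3 kcal/mol for the ethoxycarbonyl member and 26.6 kcal/mol for the methoxymethyl member: the ethoxycarbonyl member has the lower barrier, by 2.3 kcal/mol.

At B3LYP-D3(BJ)/def2-SVP the barrier is 24.2 kcal/mol for the ethoxycarbonyl member and 26.0 kcal/mol for the methoxymethyl member: the ethoxycarbonyl member has the lower barrier, by 1.8 kcal/mol.

Going from B3LYP/def2-SVP to B3LYP-D3(BJ)/def2-SVP, the barrier of the ethoxycarbonyl member moves by -0.1 kcal/mol, that of the methoxymethyl member by -0.6 kcal/mol; the gap, the methoxymethyl member's barrier less the ethoxycarbonyl member's, goes from +2.3 kcal/mol to +1.8 kcal/mol: a move of 0.5 kcal/mol.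

Over 350 counted pairs, made of 307 reactions of this class, 0.6 kcal/mol is the median size of a barrier's move and 0.3 kcal/mol that of a gap's; eight of ten gaps move by 0.7 kcal/mol or less; where the gap is called at B3LYP/def2-SVP, in 221 pairs, the order holds at B3LYP-D3(BJ)/def2-SVP in 211, turns in none and is too close to call in 10; this pair is one of those counted.

Turning to a further pair of the class, the gap at B3LYP/def2-SVP stands for the gap at B3LYP-D3(BJ)/def2-SVP, give or take 0.7 kcal/mol in eight cases of ten; against a gap's 0.3 kcal/mol, a barrier's own median move is 0.6 kcal/mol: twice as much or more; how true either level is lies outside these numbers.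

For this pair the gap's move is 0.5 kcal/mol: within the 0.7 kcal/mol that covers eight cases of ten; the ethoxycarbonyl member has the lower barrier at B3LYP/def2-SVP and at B3LYP-D3(BJ)/def2-SVP alike: the order holds.

How often such an estimate holds was counted on some computed cases of the class; for further cases it may hold less often.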